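`FC(F)(F)[C:5]#[N+:2][S-:1].C[C:8](c1c(F)c(F)c(F)c(F)c1F)=[O:3]`

Two bonds have to be made in this step, C5-C8 and S1-O3, and the drawing breaks none: `FC(F)(F)[C:5]#[N+:2][S-:1].C[C:8](c1c(F)c(F)c(F)c(F)c1F)=[O:3]>>C[C@:8]1(c2c(F)c(F)c(F)c(F)c2F)[C:5](C(F)(F)F)=[N:2][S:1][O:3]1`. As drawn, from left to right, this step is a 1,3-dipolar cycloaddition of a nitrile sulfide to a carbonyl group. This way round is one of two ways in which these two partners could add; calculation alone does not settle which way such partners take in an experiment. What are you looking at on the left? The molecule with the labels C5, N2 and S1 is the nitrile sulfide, a chain of three atoms. C5 carries a trifluoromethyl group and is joined to N2 by a triple bond. N2 bears a formal positive charge and is joined to S1. S1, the end of the chain, bears a formal negative charge and nothing else. And the partner? It is a ketone. C8 carries a methyl group and a benzene ring with five fluorine atoms, and a double bond joins C8 to O3. Which end of the chain meets which atom of the carbonyl group? As drawn, C5 meets C8 and S1 meets O3: C5-C8 forms, and S1-O3 forms. What happens to the multiple bonds? C5-N2 is drawn as a triple bond on the left and a double bond on the right, and C8-O3 drops to a single bond. What is new in the product? A five-membered ring of C8, C5, N2, S1 and O3, with both formal charges gone. C8 now bears four different groups: the methyl group, the fluorinated benzene ring, C5 and O3. C5 bears the trifluoromethyl group, C8 and a double bond to N2. In the steps of this class two molecules meet at the saddle point; either barrier is a height above the separated molecules; energies, harmonic frequencies and geometries are from B3LYP-D3(BJ)/def2-SVP, each gas ideal, 1 atm, 298.15 K. To reach a free energy of activation the electronic barrier is corrected for zero-point energy, for thermal enthalpy and, through minus the temperature times its change, for entropy. In free energy the barrier of this step reads 26.1 kcal/mol, in electronic energy 10.4 kcal/mol: they differ by the correction, +15.7 kcal/mol. By itself the entropy term is +15.4 kcal/mol: two molecules that moved freely are one unit at the saddle point, and that motion is now vibration. Over 52 counted steps of the class: a median correction of +13.8 kcal/mol, +12.3 kcal/mol to +15.1 kcal/mol for four in five; this step's correction lies over that range. With only the electronic barrier of a further step in hand: add 13.8 kcal/mol, keep 1.5 kcal/mol as margin; at least four of five counted steps lay inside. The rule's answer for this step is 24.2 kcal/mol, the calculated barrier 26.1 kcal/mol; they part by 1.9 kcal/mol: outside the margin.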